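In the reaction as drawn, `C=CC/[N+:5]([O-:3])=[CH:4]/c1ccccc1.FC(F)(F)[C:2]#[CH:9]>>C=CC[N:5]1[O:3][C:2](C(F)(F)F)=[CH:9][C@@H:4]1c1ccccc1`, a phenyl group sits on C4 and an allyl group sits on N5, which bears the formal positive charge, while O3 bears the formal negative charge. On the other molecule a trifluoromethyl group sits on C2, and C9 carries a hydrogen. The step drawn here, read from left to right, is a 1,3-dipolar cycloaddition of a nitrone to an alkyne. Partner A is `C=CC/[N+:5]([O-:3])=[CH:4]/c1ccccc1`, which bears O3, C4 and N5, and partner B is `[CH:9]#[C:2]C(F)(F)F`, which bears C2 and C9.

Two bonds form, C4-C9 and O3-C2. C4-N5 drops to a single bond, and the triple bond C9-C2 is drawn double in the product. The product `C=CCN1OC(C(F)(F)F)=C[C@@H]1c1ccccc1` holds a five-membered ring.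

What should the structures alone lead one to anticipate? The forecaster reasoned that O3 would be the nucleophilic end of partner A. It also reasoned that C2 would be the more electrophilic alkyne carbon, which is probably mistaken, since a trifluoromethyl group usually makes the far carbon, here C9, the more electrophilic one. The forecaster concluded that O3-C2 should be shorter and further along than C4-C9 at the transition state. The forecaster thought the trifluoromethyl group would lower the empty orbital of the alkyne. The forecaster reasoned that bending the linear alkyne carbons would cost energy. It also reasoned that partly decoupling the phenyl group from C4 would cost energy. The forecaster judged the barrier by setting that help against those costs.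

The saddle point has a single imaginary frequency of 410i cm-1 and lengths of 2.22 Å for C4-C9 and 2.03 Å for O3-C2 at the transition state. The forecast of 2.25 Å for C4-C9 came out 0.03 Å too long, which counts as a hit. For the carbon-oxygen bond, the forecast of 2.05 Å for O3-C2 came out 0.02 Å too long, which counts as a hit. The ring closes with a C4-C9 distance of 1.51 Å at the product end of the path and an O3-C2 distance of 1.36 Å.

How far has each new bond come at the saddle point? By bond order is meant the Wiberg bond order in the IAO basis, by charge the IAO charge, at B3LYP-D3(BJ)/def2-SVP. The bond order of C4-C9 at the transition state, 0.33, and that of O3-C2, 0.34, are about the same. C4-C9 has made 33% of its change in bond order at the transition state, and O3-C2 has made 32% of its change in bond order. On the relative progress of the two bonds, the blind forecast that O3-C2 would be further along than C4-C9 at the transition state stays open: the calculation does not settle it. The pair shows a synchronicity of 0.98 at the transition state. Among the bonds already present in the reactants, the same structure has a C4-N5 bond order of 1.34 at the transition state, a C9-C2 bond order of 2.46 and an N5-O3 bond order of 1.21. As for the place of this structure on the path, the transition state is early, and along the path the bonds change in one stage.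

Which partner gives electrons? Partner A has given up 0.11 e of charge at the transition state, and partner B has taken up 0.11 e of charge at the transition state. The frontier orbitals of the separate partners can be set beside this: the gap from the HOMO of partner A to the LUMO of partner B at B3LYP-D3(BJ)/def2-SVP, 5.3 eV, is smaller than the gap from the HOMO of partner B to the LUMO of partner A at B3LYP-D3(BJ)/def2-SVP, 7.4 eV.

How high is the climb? The level is ωB97M-V/def2-TZVP//B3LYP-D3(BJ)/def2-SVP in the gas phase, the energies are given in free energy (harmonic, 1 M) and a barrier is counted from the complex of the two partners, unless something else is named. The calculation gives a 17.3 kcal/mol barrier at ωB97M-V/def2-TZVP//B3LYP-D3(BJ)/def2-SVP in the gas phase, in free energy (harmonic, 1 M), above the complex of the two partners. The blind forecast of 17.0 kcal/mol for the barrier in free energy (harmonic, 1 M) above the complex of the two partners at ωB97M-V/def2-TZVP//B3LYP-D3(BJ)/def2-SVP in the gas phase came out 0.3 kcal/mol too low, which counts as a hit.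

What does it cost to bend each partner into shape? The 14.8 kcal/mol of electronic energy to distort partner A, the 11.3 kcal/mol of electronic energy to distort partner B and the electronic interaction energy of -19.6 kcal/mol between them add up to the barrier of 6.5 kcal/mol in electronic energy above the separated molecules at B3LYP-D3(BJ)/def2-SVP in the gas phase.

Where does the step end? The path closes with a reaction energy of -43.0 kcal/mol at ωB97M-V/def2-TZVP//B3LYP-D3(BJ)/def2-SVP in the gas phase, in free energy (harmonic, 1 M), between the minima at the two ends of the path.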